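The groups on and next to the reacting atoms can be read straight off the drawing: `COc1cc[n:4]cc1.C1CC1[C:9](=[O:8])[O:7][OH:1]>>COc1cc[n+:4]([O-:1])cc1.C1CC1[C:9]([OH:8])=[O:7]`.

The step drawn here, read from left to right, is an oxidation of a pyridine at nitrogen to its N-oxide by a peracid.

What surrounds the nitrogen? In `COc1cc[n:4]cc1`, N4 stands in a six-membered ring and bears neither a hydrogen nor an oxygen. Its two ring neighbours are carbons with one hydrogen each. A methoxy group stands on the ring carbon opposite N4. The molecule carries no formal charge.

What surrounds the oxygen that reacts? In `C1CC1[C:9](=[O:8])[O:7][OH:1]`, O1 is the end of a chain of atoms: it carries H1 and is joined to O7. O7 links O1 to C9, and O8 is double-bonded to C9. The third partner of C9 is a cyclopropyl group, a three-membered carbon ring joined through one of its carbons.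

Which drawn bonds change at the two oxygens and the nitrogen? O1 leaves O7 and ends on N4: O1-O7 breaks, and N4-O1 forms. H1 passes from O1 to O8: O1-H1 breaks, and H1-O8 forms.

What becomes of the carbon-oxygen bonds at C9? O7-C9 rises to a double bond, and C9-O8 drops to a single bond.

Where do formal charges appear? In `COc1cc[n+:4]([O-:1])cc1`, N4 carries a positive charge and O1 a negative one. The other product, `C1CC1[C:9]([OH:8])=[O:7]`, is an uncharged carboxylic acid.

Each barrier stands above the separated molecules; the barriers told here are electronic energies, all at B3LYP-D3(BJ)/def2-SVP; every structure stays as optimised in the gas phase; a solvent model changes the energy alone.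

This step has a barrier of 5.4 kcal/mol in a conductor-like polarizable continuum model of acetonitrile and one of 6.7 kcal/mol in the SMD (solvation model based on density) continuum model of acetonitrile, a shift of +1.3 kcal/mol with the change of model.

Taking the 56 counted steps of the class together, the median of the shifts is +1.4 kcal/mol, and +0.9 kcal/mol to +1.7 kcal/mol is the span of eight in ten; this step does not belong to those counted and lies within that span.

For a further step that belongs to this class, add 1.4 kcal/mol to its barrier in the conductor-like model of acetonitrile to estimate the one in the SMD model of acetonitrile; the margin that goes with the estimate is 0.5 kcal/mol, the span's greatest distance from the median; no error of a continuum model is in that margin, only the spread of the shift.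

On the present step 5.4 kcal/mol plus 1.4 kcal/mol comes out at 6.8 kcal/mol; the calculation in the SMD model of acetonitrile gives 6.7 kcal/mol; the two lie 0.1 kcal/mol apart, inside the margin; without the 1.4 kcal/mol of the rule the gap is 1.3 kcal/mol.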